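`[N-:5]=[N+:3]=[O:7].CC(C)(C)[CH:6]=[CH2:4]>>CC(C)(C)[C@H:6]1[O:7][N:3]=[N:5][CH2:4]1`

`[N-:5]=[N+:3]=[O:7].CC(C)(C)OC(=O)[CH:6]=[CH2:4]>>CC(C)(C)OC(=O)[C@H:6]1[O:7][N:3]=[N:5][CH2:4]1`

The two reactions drawn here belong to one class: read from left to right, each is a 1,3-dipolar cycloaddition of nitrous oxide to an alkene.

One change separates the two drawings: the group on C6. In the tert-butyl member, C6 carries a tert-butyl group, a carbon with three methyl groups on it. In the tert-butoxycarbonyl member, C6 carries an ester group: its carbonyl carbon is bonded straight to C6, and the single-bonded oxygen of that ester holds a tert-butyl group. Either way the changed group sits directly on a reacting atom, as C6 is one of the two carbons that take a new bond. Nitrous oxide is the same molecule in both reactions, a three-atom chain with N3 in the middle, formally positive, N5 at one end, formally negative, and O7 at the other. In each alkene, C6 is double-bonded to C4, and C4 is a bare methylene end. Two bonds form in both reactions: O7-C6 and N5-C4. No bond breaks outright as drawn. C6-C4 drops to a single bond, and O7-N3 drops to a single bond. Each product is a five-membered ring of C6, O7, N3, N5 and C4, with a double bond between the two nitrogens and the group of its member still on C6.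

The zero of both barriers is the separated molecules; which barrier is the lower is said only for gaps over 1.0 kcal/mol; no structure is optimised anew in the solvent model: the geometries are the gas-phase ones; the barriers are given in electronic energy, all of them at B3LYP-D3(BJ)/def2-SVP.

In the gas phase one finds a barrier of 21.6 kcal/mol for the tert-butyl member and of 22.7 kcal/mol for the tert-butoxycarbonyl member, a gap of 1.1 kcal/mol with the tert-butyl member as the lower.

In a conductor-like polarizable continuum model of acetonitrile, the tert-butyl member has a barrier of 21.6 kcal/mol and the tert-butoxycarbonyl member one of 23.4 kcal/mol; between the two lies a gap of 1.8 kcal/mol, the tert-butyl member being the lower.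

Set against the gas phase, the conductor-like model of acetonitrile moves the tert-butyl member's barrier by 0.0 kcal/mol and the tert-butoxycarbonyl member's by +0.7 kcal/mol; the tert-butoxycarbonyl member's barrier less the tert-butyl member's makes a gap of +1.1 kcal/mol before the change and of +1.8 kcal/mol after, a move of 0.7 kcal/mol.

Taking the counted pairs of the class together, 245 pairs of 216 reactions, the sizes of the moves have these medians: 0.4 kcal/mol for a barrier, 0.5 kcal/mol for a gap; for eight of ten gaps the move is 1.0 kcal/mol or less; of the 136 pairs with a called gap in the gas phase the order is the same in the conductor-like model of acetonitrile for 122, the other way round for none and too close to call for 14; this pair is among those counted.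

Should a further pair of this class come up, the estimate of the gap in the conductor-like model of acetonitrile is the gap in the gas phase, to within 1.0 kcal/mol in eight cases of ten; a barrier by itself moves by 0.4 kcal/mol in the median, no further than a gap (0.5 kcal/mol); what is counted is what the change of medium does to a pair's gap, not the error of the continuum model.

This pair's own move of the gap, 0.7 kcal/mol, lies within the 1.0 kcal/mol that covers eight cases of ten; the pair's order holds: the tert-butyl member has the lower barrier in the gas phase and in the conductor-like model of acetonitrile.

How often such an estimate holds was counted on some computed cases of the class; for further cases it may hold less often.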